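Where between the two ends of this step does the transition state lie? I start from the drawing: `COc1ccc([N-:4][N+:9]#[C:1]C)cc1.[CH2:3]=[O:8]>>COc1ccc([N:4]2[N:9]=[C:1](C)[O:8][CH2:3]2)cc1`. The step drawn here, read from left to right, is a 1,3-dipolar cycloaddition of a nitrile imine to a carbonyl group. Partner A is `C[C:1]#[N+:9][N-:4]c1ccc(OC)cc1`, which bears C1, N4 and N9, and partner B is `[CH2:3]=[O:8]`, which bears C3 and O8.

Now I read the structures. C1 carries a methyl group and sits on N9 through a triple bond. N9 holds the positive charge. N4 holds the negative charge and the methoxyphenyl ring. Two bonds form, C1-O8 and N4-C3. The product ring has five atoms. C1-N9 is triple on the left and double on the right. O8-C3 drops to a single bond. No bond breaks outright.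

So I have three things to settle. How long are the new contacts at the saddle point? How far have they come? What does the climb cost?

I take lengths first. The optimised saddle point has lengths of 2.16 Å for C1-O8 and 2.15 Å for N4-C3 at the transition state. For scale, I set beside them a C1-O8 distance of 1.37 Å at the product end of the path and an N4-C3 distance of 1.46 Å.

Next, progress. By bond order is meant the Wiberg bond order in the IAO basis, by charge the IAO charge, at B3LYP-D3(BJ)/def2-SVP. C1-O8 has covered 19% of the way to its product bond order at the transition state, and N4-C3 has covered 30% of the way to its product bond order. On average the two forming bonds stand at 24% of their change in bond order. The bonds already present stand at C1-N9 with a bond order of 2.19, O8-C3 with a bond order of 1.64 and N9-N4 with a bond order of 1.30. That settles my opening question: the transition state is early.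

Which frontier gap is the narrower one? I check the orbitals. The gap from the HOMO of partner B to the LUMO of partner A at B3LYP-D3(BJ)/def2-SVP, 6.5 eV, is larger than the gap from the HOMO of partner A to the LUMO of partner B at B3LYP-D3(BJ)/def2-SVP, 3.8 eV.

Now the energy. Unless something else is named, barriers are counted from the separated molecules and given in electronic energy, in the gas phase, at M06-2X/def2-TZVP//B3LYP-D3(BJ)/def2-SVP. The calculation gives a 0.2 kcal/mol barrier in electronic energy above the separated molecules at M06-2X/def2-TZVP//B3LYP-D3(BJ)/def2-SVP in the gas phase. Next comes a 7.3 kcal/mol barrier in electronic energy above the complex of the two partners at M06-2X/def2-TZVP//B3LYP-D3(BJ)/def2-SVP in the gas phase.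

What does it cost to bend each partner into shape? The electronic distortion energy of partner B at B3LYP-D3(BJ)/def2-SVP in the gas phase, 3.7 kcal/mol, is smaller than that of partner A, 13.6 kcal/mol. Set beside that is an electronic interaction energy of -19.7 kcal/mol between the two distorted partners at the transition state at B3LYP-D3(BJ)/def2-SVP in the gas phase.

Where does the step end? It closes with a reaction energy of -60.6 kcal/mol in electronic energy between the separate, relaxed molecules of the two sides at M06-2X/def2-TZVP//B3LYP-D3(BJ)/def2-SVP in the gas phase.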